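Let us put the step on the board and read it slowly: `O=[N+]([O-])c1ccc([N:5]=[N+:2]=[N-:7])cc1.CN(C)[CH:1]=[CH2:6]>>CN(C)[C@H:1]1[N:7]=[N:2][N:5](c2ccc([N+](=O)[O-])cc2)[CH2:6]1`. Two bonds form, N5-C6 and N7-C1, and the drawing has none that breaks outright. N5-N2 drops to a single bond, and C6-C1 drops to a single bond. On the left, N5 carries the aryl ring with its nitro group, N2 holds the formal plus charge and N7 the formal minus charge. On the alkene, C1 bears the dimethylamino group and C6 is the methylene end. On the right, the formal charges of the azide unit are gone, and C1, C6, N5, N2 and N7 make a ring of five atoms.

The step drawn here, read from left to right, is a 1,3-dipolar cycloaddition of an azide to an alkene.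

We have three things to ask. How high is the saddle point between these two ends? From which starting point do we count that height? And how far does the number move when we keep the geometries and change the level?

We need a convention before any number, so we write it at the top of the board: here the level is ωB97M-V/def2-TZVP//B3LYP-D3(BJ)/def2-SVP in the gas phase, energies are told in electronic energy and a barrier is measured from the separated molecules, save where something else is named. For the climb we have a barrier of 22.0 kcal/mol above the separated molecules, in electronic energy at ωB97M-V/def2-TZVP//B3LYP-D3(BJ)/def2-SVP in the gas phase.

Now the starting point. The two partners can also begin as the complex they form, the minimum at the reactant end of the path. From that minimum the calculation gives a barrier of 28.9 kcal/mol above the complex of the two partners, in electronic energy at ωB97M-V/def2-TZVP//B3LYP-D3(BJ)/def2-SVP in the gas phase.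

We keep the same two zeros and step back to the level at which the geometries were optimised. Counted from the complex of the two partners the barrier in electronic energy at B3LYP-D3(BJ)/def2-SVP in the gas phase is 9.6 kcal/mol higher than counted from the separated molecules. Keep basis-set superposition in mind: with a double-zeta basis, partners that sit close use each other's basis functions, so the complex and the saddle point both come out a few kcal/mol too low relative to the separated molecules.

Let us hold the geometries still and change only the level. What does each one give? On the geometries optimised at B3LYP-D3(BJ)/def2-SVP, the saddle point's and those of the minima on both sides, the barrier in electronic energy above the separated molecules in the gas phase comes to 14.4 kcal/mol at B3LYP-D3(BJ)/def2-SVP, 11.6 kcal/mol at B3LYP-D3(BJ)/6-31G(d), 20.5 kcal/mol at M06-2X/6-311+G(d,p), 14.9 kcal/mol at PBE0-D3(BJ)/def2-SVP and 22.0 kcal/mol at ωB97M-V/def2-TZVP.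

We take the changes one at a time. First, in electronic energy in the gas phase, the change from B3LYP-D3(BJ)/def2-SVP to B3LYP-D3(BJ)/6-31G(d)//B3LYP-D3(BJ)/def2-SVP lowers the barrier, counted from the separated molecules, by 2.8 kcal/mol. Next, in electronic energy in the gas phase, the change from B3LYP-D3(BJ)/def2-SVP to M06-2X/6-311+G(d,p)//B3LYP-D3(BJ)/def2-SVP raises the barrier, counted from the separated molecules, by 6.1 kcal/mol. Finally, in electronic energy in the gas phase, the change from B3LYP-D3(BJ)/def2-SVP to PBE0-D3(BJ)/def2-SVP//B3LYP-D3(BJ)/def2-SVP moves the barrier, counted from the separated molecules, by 0.5 kcal/mol: the two values count as about the same.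

That leaves the far end of the path, where the five-membered ring stands closed. The calculation finds a -22.6 kcal/mol reaction energy between the minima at the two ends of the path, in electronic energy at ωB97M-V/def2-TZVP//B3LYP-D3(BJ)/def2-SVP in the gas phase. The optimised structures give a -16.4 kcal/mol reaction energy between the minima at the two ends of the path, in electronic energy at B3LYP-D3(BJ)/def2-SVP in the gas phase.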